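`O=C[C:6]1=[CH:2][C@H:9](c2ccccc2)[N:7]=[N:4][CH2:1]1>>O=C[C:6](/[CH:2]=[CH:9]\c1ccccc1)=[CH2:1].[N:7]#[N:4]`

`FC(F)[C:6]1=[CH:2][C@@H:9](c2ccccc2)[N:7]=[N:4][CH2:1]1>>FC(F)[C:6](/[CH:2]=[CH:9]\c1ccccc1)=[CH2:1].[N:7]#[N:4]`

Read from left to right, both reactions drawn here are of one class: each is a retro-Diels-Alder loss of dinitrogen from a 3,6-dihydropyridazine to a diene.

In the formyl member and the difluoromethyl member alike, the reactant is a six-membered ring with two adjacent nitrogen atoms. Going round the ring, the atoms are the methylene carbon C1, the nitrogens N4 and N7, which share a double bond, the carbon C9, which carries a phenyl group and one hydrogen, the carbon C2, which carries one hydrogen, and the carbon C6, which is joined to C2 by a double bond and closes the ring at C1. Two bonds break, C9-N7 and C1-N4: these are the two ring bonds that link the nitrogen pair to carbon. No bond forms between atoms that were unbonded in the reactant. Among the bonds that remain, C2-C6 drops to a single bond, C9-C2 rises to a double bond, C6-C1 rises to a double bond, and N4-N7 rises to a triple bond. The one change between the members is the group on C6: a formyl group in the formyl member, a difluoromethyl group in the difluoromethyl member. C6 belongs to neither breaking bond; it stands next to C1, the carbon end of the breaking bond C1-N4. The products are dinitrogen, from N4 and N7, and an open-chain diene with the carbon sequence C1, C6, C2, C9, which keeps the varied group on C6 and the phenyl group on C9.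

No lower barrier is named where the two lie within 1.0 kcal/mol; one set of geometries, from B3LYP-D3(BJ)/def2-SVP, serves both kinds of energy, and the harmonic frequencies come from there too; the numbers compared are barriers at B3LYP-D3(BJ)/def2-SVP in the gas phase; either member's barrier starts from the reactant at its lowest located minimum; for the free energies every molecule counts as an ideal gas at 1 atm and 298.15 K. The barriers in electronic energy are 7.0 kcal/mol for the formyl member and 9.3 kcal/mol for the difluoromethyl member: the formyl member has the lower barrier, by 2.3 kcal/mol. In free energy, the formyl member has a barrier of 5.9 kcal/mol and the difluoromethyl member one of 7.4 kcal/mol: the two lie 1.5 kcal/mol apart, and the formyl member has the lower barrier. From electronic energy to free energy the formyl member's barrier moves by -1.1 kcal/mol and the difluoromethyl member's by -1.9 kcal/mol; taken as the difluoromethyl member's barrier less the formyl member's, the gap is +2.3 kcal/mol in electronic energy and +1.5 kcal/mol in free energy, a move of 0.8 kcal/mol. Across 315 counted pairs of 253 reactions in this class, the median size of a barrier's move is 1.8 kcal/mol, that of a gap's move 0.4 kcal/mol; 0.7 kcal/mol or less is the move of eight gaps in ten; where the gap is called in electronic energy, in 144 pairs, the order holds in free energy in 120, turns in none and is too close to call in 24; this pair is one of those counted. As for a further pair of this class, what the gap is in electronic energy serves as the estimate in free energy, and eight of ten stay within 0.7 kcal/mol of that; a single barrier is another matter: its median move, 1.8 kcal/mol, is at least twice the gap's, 0.4 kcal/mol; none of these numbers says how accurate the harmonic treatment is. This pair's gap moves by 0.8 kcal/mol, beyond the allowance of 0.7 kcal/mol; the pair's order holds: the formyl member has the lower barrier in electronic energy and in free energy.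

How often such an estimate holds was counted on some computed cases of the class; for further cases it may hold less often.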